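How high is the barrier when this copper complex takes on the carbon-bromine bond of a purine? Here is the step, a copper amide meeting a bromopurine: `O=C(O)C[C@H](NC(=O)CN(c1n[c:3]([Br:1])nc2[nH]cnc12)C1CC1)C(=O)O.[Cu:2]<-1(<-[n]2c(-c3cccc[n]13)cccc2)[N:4]1CCCC1=O>>[Cu:2]<-1([Br:1])([N:4]2CCCC2=O)([c:3]2nc(N(CC(N[C@H](C(O)=O)CC(=O)O)=O)C3CC3)c3nc[nH]c3n2)<-[n]2ccccc2-c2cccc[n]21`. The step is an oxidative addition of an aryl halide to a neutral copper complex. In the starting complex Cu2 holds bipyridine and a deprotonated pyrrolidinone. Behind the coordinates and energies stands a neural network potential named OrbMol v2. N4 is the ring nitrogen of that lactam, bonded to its carbonyl carbon. The bromine sits on C3, a ring carbon flanked by purine nitrogens, and the amino nitrogen on that ring carries a cyclopropyl group and an acetamide arm ending in aspartic acid. The two drawn molecules lie together as a single complex at the start. The aryl halide is not yet bound to Cu2 at the start, and its approach is part of the climb. In the drawing Cu2-C3 and Cu2-Br1 form while C3-Br1 breaks. In the end form, Cu2 holds C3, Br1, N4 and the bipyridine nitrogens.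

The forecaster was given the drawing, the kind of step, the method and a note on the starting form, and no number. The forecaster reasoned that the electron-rich Cu2, held by the neutral chelate and the strongly donating N4, would push electron density into C3, which it judged well suited to accept it, with the flanking nitrogens of an electron-poor core keeping the carbon-bromine antibonding orbital low. It expected the amino group on the ring to offset this only a little, and it noted that no carbon substituents crowded the approach of Cu2. It reasoned that the acidic side chain might ease the charge building on the departing bromide, yet might also hold the start through hydrogen bonds and raise the apparent barrier a little. With nothing around the molecule to reward charge separation at the transition state, it expected a moderate barrier. It judged the finish a crowded, electron-poor copper centre in which the new Cu2-C3 and Cu2-Br1 bonds repaid the broken bond largely but not fully, and it expected the step to run somewhat uphill. It also expected a fairly late saddle point, a triangle of Cu2, C3 and Br1 with Cu2-C3 almost formed and C3-Br1 stretched well past its normal length.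

Turn now to what the calculation found. OrbMol v2 aims to copy ωB97M-V/def2-TZVPD, and a small network taught at that level on similar steps corrected the electronic energies. The complex was taken as a singlet at all three points. Zero-point energy is left out of the electronic energies. Gas-phase electronic energy is meant, counted from the first minimum. The calculation finds a climb of 25.2 kcal/mol to the saddle point. A single conformer and arrangement of the partners was followed, and a lower one may exist. For the barrier the forecast was 23.0 kcal/mol, 2.2 kcal/mol too low. Counted from the start, the final form is 14.4 kcal/mol higher. The guess for the end minus the start, 7.0 kcal/mol, came out 7.4 kcal/mol too low. The profile leaves 10.8 kcal/mol for the reverse step.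

The geometry starts with the bond that breaks. At the top C3-Br1 stands at 2.23 Å; it is 1.91 Å at the outset and 3.05 Å at the finish. The forecast of 2.25 Å for C3-Br1 at the transition state lay 0.02 Å too long. Cu2-C3 is 2.01 Å at the top and 1.89 Å at the finish. On Cu2-C3 in the transition structure the forecaster gave 1.97 Å, which is 0.04 Å too short. At the top Cu2-Br1 is 2.42 Å, at the finish 2.35 Å. At the top Cu2-N4 is 1.95 Å, at the finish 1.88 Å. The angle C3-Cu2-Br1 moves from 60° at the top to 91° at the finish. At the top the angle N4-Cu2-C3 is 88°, at the finish 77°. The remaining steps of the cycle were not calculated. One nitrogen of the chelating ligand is held only loosely by copper once this step has ended.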